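`O=C1CC[N+:4](=[CH2:5])[N-:3]1.C/[CH:8]=[CH:1]\C=O`

Both reactions start from the same cyclic dipole, `[CH2:5]=[N+:4]1CCC(=O)[N-:3]1`. Its ring holds N3 and N4 side by side, with the formal plus charge on N4, the formal minus charge on N3, a carbonyl carbon bonded to N3, and the methylene carbon C5 double-bonded to N4. The partner is a cis alkene with a methyl group on C8. On C1 it carries a formyl group in one member, `C/C=C\C=O`, and a nitro group in the other, `C/C=C\[N+](=O)[O-]`. The formyl reaction is drawn as `O=C1CC[N+:4](=[CH2:5])[N-:3]1.C/[CH:8]=[CH:1]\C=O>>C[C@H:8]1[CH2:5][N:4]2CCC(=O)[N:3]2[C@H:1]1C=O`. Two bonds form, C5-C8 and N3-C1. The varied group stands directly on C1, an atom that gains a bond.

What should this swap do to the barrier? The forecaster reasoned that the nitro group would be the stronger acceptor. It should pull the alkene's empty orbital down further and polarize the double bond more strongly. The forecaster expected a stronger interaction with the filled orbital of the dipole, and it expected more charge-transfer stabilization at the transition state. Repulsion between the nitro oxygens and N3 might work against this. The forecaster concluded that acceptor strength should still prevail, and it guessed that the nitro member would have the lower barrier by a definite margin.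

Unless the sentence names something else, read every energy as electronic energy at ωB97M-V/def2-TZVP on geometries from B3LYP-D3(BJ)/def2-SVP in the gas phase and every barrier as measured from the separated molecules. The blind forecast that the nitro member would have the lower barrier does not hold: the barrier in electronic energy above the separated molecules at ωB97M-V/def2-TZVP//B3LYP-D3(BJ)/def2-SVP in the gas phase for the formyl member, 6.1 kcal/mol, is lower than that for the nitro member, 8.0 kcal/mol. On the size of the gap, the blind forecast of 2.0 kcal/mol for the gap by which the nitro member would lie below the other, both barriers taken in electronic energy above the separated molecules at ωB97M-V/def2-TZVP//B3LYP-D3(BJ)/def2-SVP in the gas phase, came out 3.9 kcal/mol too large.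

Set member against member, the barrier in electronic energy above the separated molecules at ωB97M-V/def2-TZVP//B3LYP-D3(BJ)/def2-SVP in the gas phase of the nitro member lies 1.9 kcal/mol above that of the formyl member. A second pair of barriers stands beside these: the barrier in electronic energy above the separated molecules at B3LYP-D3(BJ)/def2-SVP in the gas phase for the formyl member, -0.4 kcal/mol, is lower than that for the nitro member, 1.1 kcal/mol.

What do the transition states show at the atom that carries the group? The bond orders are of Wiberg's kind, in the IAO basis, at B3LYP-D3(BJ)/def2-SVP. The bond to ask about is N3-C1, the one that ends on C1. N3-C1 at the transition state of the nitro member, 2.42 Å, is shorter than that bond at the transition state of the formyl member, 2.55 Å.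

What of the other forming bond, and of the progress of the two bonds jointly? The two members are about the same in the C5-C8 distance and the mean share of their change in bond order that the two forming bonds have made, all at the transition state.

How do the two bonds stand to each other inside each member? At the transition state of the formyl member, C5-C8 is further along than N3-C1, and at the transition state of the nitro member, N3-C1 is less advanced than C5-C8. The synchronicity at the transition state of the formyl member, 0.52, is smaller than that at the transition state of the nitro member, 0.59. As for the place on the path, the transition state is early in both members.

Where does the step end? Each product keeps its varied group on C1, now a saturated carbon bonded to N3. The reaction energy in electronic energy between the separate, relaxed molecules of the two sides at ωB97M-V/def2-TZVP//B3LYP-D3(BJ)/def2-SVP in the gas phase for the formyl member, -43.0 kcal/mol, is higher than that for the nitro member, -49.1 kcal/mol.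

Does the N3-C1 distance at the transition state go along with the barrier in this pair?

In this pair the lower barrier in electronic energy above the separated molecules at ωB97M-V/def2-TZVP//B3LYP-D3(BJ)/def2-SVP in the gas phase goes with the longer N3-C1 distance at the transition state.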